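`COc1cccc([C@:6]2(C(F)(F)F)[CH2:5][C:2](=O)[O:7]2)c1>>COc1cccc([C:6](C(F)(F)F)=[O:7])c1.O=[C:2]=[CH2:5]`

`CC(=O)OC[C@:6]1(C(F)(F)F)[CH2:5][C:2](=O)[O:7]1>>CC(=O)OC[C:6](C(F)(F)F)=[O:7].O=[C:2]=[CH2:5]`

Read from left to right, both reactions drawn here are of one class: each is a [2+2] cycloreversion of a beta-lactone to a ketene and a carbonyl compound.

One thing differs between the two structures: the group on C6, which is 3-methoxyphenyl in the 3-methoxyphenyl member and acetoxymethyl in the acetoxymethyl member. Everything else in the drawings is shared. Each reactant is a beta-lactone, a four-membered ring of three carbons and one oxygen. Walking round the ring: C6 is bonded to C5, C5 to C2, C2 to O7, and O7 back to C6. C5 is a plain methylene. C2 is the lactone carbonyl carbon, with its exocyclic oxygen. C6 is the quaternary ring carbon, carrying a trifluoromethyl group and the varied group.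

Bond changes, the same for both members: C5-C6 breaks and O7-C2 breaks, and no new pair of atoms is joined. C5-C2 rises to a double bond, and C6-O7 rises to a double bond.

Where the change sits: directly on C6, an atom that loses a bond. In the 3-methoxyphenyl member a benzene ring carbon is attached to C6, and the methoxy group stands meta to that attachment, further off. In the acetoxymethyl member a methylene stands between C6 and the ester oxygen of the acetate.

Products: ketene, from C2 and C5, is common to both. The other product is a ketone with C6 as its carbonyl carbon and O7 as its oxygen, trifluoromethyl on one side and the varied group on the other: an aryl ketone for the 3-methoxyphenyl member, a ketone that keeps its acetate ester for the acetoxymethyl member.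

Either member's barrier starts from the reactant at its lowest located minimum; gaps of 1.0 kcal/mol or less are left uncalled; the level B3LYP-D3(BJ)/def2-SVP and the gas phase hold for every barrier here; no structure is optimised anew for the other kind of energy: geometries and harmonic frequencies are those of B3LYP-D3(BJ)/def2-SVP; the free energies are for 298.15 K, each molecule taken as an ideal gas at 1 atm.

In electronic energy the barrier is 52.3 kcal/mol for the 3-methoxyphenyl member and 54.5 kcal/mol for the acetoxymethyl member, a gap of 2.2 kcal/mol with the 3-methoxyphenyl member as the lower.

In free energy, the 3-methoxyphenyl member has a barrier of 49.5 kcal/mol and the acetoxymethyl member one of 51.0 kcal/mol, a gap of 1.5 kcal/mol with the 3-methoxyphenyl member as the lower.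

The change from electronic energy to free energy moves the 3-methoxyphenyl member's barrier by -2.8 kcal/mol and the acetoxymethyl member's by -3.5 kcal/mol; the gap between the two, counted as the acetoxymethyl member's barrier less the 3-methoxyphenyl member's, changes from +2.2 kcal/mol to +1.5 kcal/mol, by 0.7 kcal/mol.

Taking the counted pairs of the class together, 170 pairs of 138 reactions, a single barrier moves by a median of 3.4 kcal/mol, the gap of a pair by a median of 0.5 kcal/mol, signs left aside; eight of ten gaps keep within 0.8 kcal/mol; counted over the 129 pairs whose gap is called in electronic energy: the same order in free energy in 115, the other order in none, too close to call in 14; this pair is one of those counted.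

As for a further pair of this class, take the gap in electronic energy as the estimate of the gap in free energy, usually to within 0.8 kcal/mol; the barriers themselves move at least twice as far: 3.4 kcal/mol in the median against 0.5 kcal/mol; the 0.8 kcal/mol comes from the spread of the gaps' moves and holds nothing of the error of the harmonic treatment.

For this pair the gap's move is 0.7 kcal/mol: within the 0.8 kcal/mol of eight in ten; and the order stands: the lower barrier is the 3-methoxyphenyl member's in electronic energy and in free energy.

How often such an estimate holds was counted on some computed cases of the class; for further cases it may hold less often.

On the same geometries the more reliable ωB97M-V/def2-TZVP gives electronic barriers of 59.7 kcal/mol for the 3-methoxyphenyl member and 54.3 kcal/mol for the acetoxymethyl member. By those values the acetoxymethyl member has the lower barrier, the reverse of the order found above. In free energy, by the same corrections as above, they become 56.9 kcal/mol for the 3-methoxyphenyl member and 50.8 kcal/mol for the acetoxymethyl member, so there the acetoxymethyl member has the lower barrier, the reverse of the order found above.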